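Notes to self on the boat path of this rearrangement. What the forecaster could see: the reactant `CCOC(=O)[C@@:2](C)([CH2:5][CH:7]=[CH2:4])[CH:6]=[CH2:8]`, the product `CCOC(=O)/[C:2](C)=[CH:6]/[CH2:8][CH2:4][CH:7]=[CH2:5]`, the list of bonds that change, and the method that would be used. What it could not see: any energy, length or bond order from the calculation.

Reading the drawings is free. C2 carries four carbon groups: the ester group, a methyl group, the vinyl group through C6 and the allyl group through C5. C5-C2 breaks. C4-C8 forms between the two terminal methylene carbons. C7-C5 rises to a double bond, and C2-C6 rises to a double bond. C4-C7 drops to a single bond, and C6-C8 drops to a single bond. The new C2-C6 alkene in the product sits next to the ester carbonyl. The reacting atoms form a ring of six atoms at the transition state, in the boat shape, with the ester carbonyl s-cis to the developing C2-C6 double bond.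

Now the forecast. The forecaster reasoned that the ester and the methyl group on C2 would stabilise radical character growing on the C2, C6, C8 fragment. It therefore expected the breaking bond to be stretched further than the forming bond at the saddle point. The forecaster argued that the conjugated alkene of the product should give a driving force that pulls the saddle point toward the reactant side as far as the new bond is concerned. It reasoned that the stretched breaking bond would balance this, so the position along the path was guessed as central. For the energy, the forecaster thought that the substituents on C2 should take something off the barrier of a plain chair rearrangement. It expected the boat shape to add that back and more.

On to the optimised saddle point, geometry first. The new bond comes out as C4-C8 at 2.36 Å at the transition state, against C4-C8 at 1.55 Å at the product end of the path. The blind forecast of 2.25 Å for C4-C8 at the transition state is 0.11 Å shorter than the calculated value and counts as a hit. The old bond starts as C5-C2 at 1.57 Å at the reactant end of the path, and the saddle point has C5-C2 at 2.33 Å at the transition state. For this distance, the forecast of 2.35 Å for C5-C2 is 0.02 Å longer than the calculated value and counts as a hit.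

The vibration that carries the system over the top is a single imaginary frequency of 406i cm-1. Within that mode, C4-C8 makes up 53% of the stretching of the two forming and breaking bonds in the imaginary mode, and C5-C2 makes up 47% of the stretching of the two forming and breaking bonds in the imaginary mode.

How far have the bonds come? A definition is needed here: by bond order is meant the Wiberg bond order in the IAO basis, by charge the IAO charge, at B3LYP-D3(BJ)/def2-SVP. The two sigma contacts appear as C4-C8 with a bond order of 0.31 at the transition state and C5-C2 with a bond order of 0.32. The four pi-type bonds of the ring are C7-C5 with a bond order of 1.48, C2-C6 with a bond order of 1.37 and C4-C7 with a bond order of 1.51, plus C6-C8 with a bond order of 1.55. In terms of progress, C4-C8 stands at 32% of its change in bond order, while C5-C2 stands at 66% of its change in bond order. C5-C2 is further along than C4-C8 at the transition state. On average the two forming and breaking bonds stand at 49% of their change in bond order at the transition state. Where that puts the saddle point on the path: the blind forecast that the transition state would be central holds: the saddle point is central. Also worth noting that the path has a single stage.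

Energies come at the end of these notes. Convention: what follows is electronic energy at ωB97M-V/def2-TZVP on geometries from B3LYP-D3(BJ)/def2-SVP in the gas phase wherever nothing else is named, with each barrier counted from the minimum at the reactant end of the path. The two ends of the path are linked by a reaction energy of -3.8 kcal/mol in electronic energy between the minima at the two ends of the path at ωB97M-V/def2-TZVP//B3LYP-D3(BJ)/def2-SVP in the gas phase. A continuum check on the medium: going from the gas phase to the SMD (solvation model based on density) continuum model of toluene at B3LYP-D3(BJ)/def2-SVP, in electronic energy, moves the barrier, counted from the reactant at its lowest located minimum, by 0.5 kcal/mol, which counts as about the same. Likewise, going from the gas phase to the SMD (solvation model based on density) continuum model of acetonitrile at B3LYP-D3(BJ)/def2-SVP, in electronic energy, moves the barrier, counted from the reactant at its lowest located minimum, by 0.8 kcal/mol, which counts as about the same. Among the functionals, the geometry method itself yields a barrier in electronic energy above the minimum at the reactant end of the path at B3LYP-D3(BJ)/def2-SVP in the gas phase that comes to 32.9 kcal/mol. Another single point has a barrier in electronic energy above the minimum at the reactant end of the path at M06-2X/def2-TZVP//B3LYP-D3(BJ)/def2-SVP in the gas phase that comes to 40.2 kcal/mol. The reference method arrives at a barrier in electronic energy above the minimum at the reactant end of the path at ωB97M-V/def2-TZVP//B3LYP-D3(BJ)/def2-SVP in the gas phase that comes to 42.7 kcal/mol. The blind forecast of 35.0 kcal/mol for the barrier in electronic energy above the minimum at the reactant end of the path at ωB97M-V/def2-TZVP//B3LYP-D3(BJ)/def2-SVP in the gas phase lies 7.7 kcal/mol under the calculated value.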